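`CC(=O)/[CH:9]=[N+:5](/C)[O-:2].N#C/[CH:8]=[CH:1]\C#N`

Let us start with what stands on the board. On the left we have a nitrone: C9 carries an acetyl group and a hydrogen, N5 carries a methyl group and a formal positive charge, and O2, bonded to N5, carries the formal negative charge. Its partner is an alkene in which C8 and C1 each carry one cyano group and one hydrogen. We write the step out in full: `CC(=O)/[CH:9]=[N+:5](/C)[O-:2].N#C/[CH:8]=[CH:1]\C#N>>CC(=O)[C@H:9]1[N:5](C)[O:2][C@H:1](C#N)[C@@H:8]1C#N`.

The step drawn here, read from left to right, is a 1,3-dipolar cycloaddition of a nitrone to an alkene.

Reading across the arrow, C9-C8 forms and O2-C1 forms, so the product has a ring of five atoms: C9, N5, O2, C1 and C8. C9-N5 drops to a single bond, and C8-C1 drops to a single bond. The acetyl group stays on C9, and the cyano groups stay on C8 and C1.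

We optimise the saddle point and the minima on both sides at B3LYP-D3(BJ)/def2-SVP in the gas phase; every other level here is a single point on those structures. At the saddle point the reacting atoms form a ring of five atoms. Its shape is endo, with the cyano group as reference, and s-trans at the carbonyl group on C9.

How high is this saddle point? And how far does that number differ from level to level on the same structures?

Unless something else is named, an energy here is an electronic energy at B3LYP-D3(BJ)/def2-SVP in the gas phase and a barrier is counted from the separated molecules.

Our starting number is a 5.4 kcal/mol barrier above the separated molecules, in electronic energy at B3LYP-D3(BJ)/def2-SVP in the gas phase. For the step as a whole we have a -22.0 kcal/mol reaction energy between the separate, relaxed molecules of the two sides, in electronic energy at B3LYP-D3(BJ)/def2-SVP in the gas phase.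

Now we leave out the dispersion term and keep the basis set. The calculation then puts the step at a 15.1 kcal/mol barrier above the separated molecules, in electronic energy at B3LYP/def2-SVP//B3LYP-D3(BJ)/def2-SVP in the gas phase. Beside it stands a -13.3 kcal/mol reaction energy between the separate, relaxed molecules of the two sides, in electronic energy at B3LYP/def2-SVP//B3LYP-D3(BJ)/def2-SVP in the gas phase. At B3LYP-D3(BJ)/def2-SVP, in electronic energy, the D3(BJ) dispersion term lowers the barrier, counted from the separated molecules, by 9.7 kcal/mol.

We restore the dispersion term and turn to a second basis set. Here we find a 10.6 kcal/mol barrier above the separated molecules, in electronic energy at B3LYP-D3(BJ)/def2-TZVP//B3LYP-D3(BJ)/def2-SVP in the gas phase. The two sides of the arrow are separated by a -15.4 kcal/mol reaction energy between the separate, relaxed molecules of the two sides, in electronic energy at B3LYP-D3(BJ)/def2-TZVP//B3LYP-D3(BJ)/def2-SVP in the gas phase. From B3LYP-D3(BJ)/def2-SVP to B3LYP-D3(BJ)/def2-TZVP//B3LYP-D3(BJ)/def2-SVP the barrier, counted from the separated molecules, rises by 5.2 kcal/mol; both barriers are in electronic energy in the gas phase.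

Another functional enters next, first with the basis set we started from. It gives a 5.7 kcal/mol barrier above the separated molecules, in electronic energy at ωB97X-D/def2-SVP//B3LYP-D3(BJ)/def2-SVP in the gas phase. For the reaction we have a -30.7 kcal/mol reaction energy between the separate, relaxed molecules of the two sides, in electronic energy at ωB97X-D/def2-SVP//B3LYP-D3(BJ)/def2-SVP in the gas phase. From B3LYP-D3(BJ)/def2-SVP to ωB97X-D/def2-SVP//B3LYP-D3(BJ)/def2-SVP the barrier, counted from the separated molecules, moves by 0.3 kcal/mol: the two values count as about the same; both barriers are in electronic energy in the gas phase.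

We keep that functional and take the second basis set. The single points yield an 11.0 kcal/mol barrier above the separated molecules, in electronic energy at ωB97X-D/def2-TZVP//B3LYP-D3(BJ)/def2-SVP in the gas phase. Next to it we write a -24.6 kcal/mol reaction energy between the separate, relaxed molecules of the two sides, in electronic energy at ωB97X-D/def2-TZVP//B3LYP-D3(BJ)/def2-SVP in the gas phase. From B3LYP-D3(BJ)/def2-SVP to ωB97X-D/def2-TZVP//B3LYP-D3(BJ)/def2-SVP the barrier, counted from the separated molecules, rises by 5.6 kcal/mol; both barriers are in electronic energy in the gas phase.

The final level on our board differs in functional and basis set alike. There we get a 6.5 kcal/mol barrier above the separated molecules, in electronic energy at M06-2X/6-311+G(d,p)//B3LYP-D3(BJ)/def2-SVP in the gas phase. Alongside it we note a -29.8 kcal/mol reaction energy between the separate, relaxed molecules of the two sides, in electronic energy at M06-2X/6-311+G(d,p)//B3LYP-D3(BJ)/def2-SVP in the gas phase. From B3LYP-D3(BJ)/def2-SVP to M06-2X/6-311+G(d,p)//B3LYP-D3(BJ)/def2-SVP the barrier, counted from the separated molecules, rises by 1.1 kcal/mol; both barriers are in electronic energy in the gas phase.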